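Let us look at what sits on the reacting atoms in `C/[CH:8]=[CH:5]/[CH:6]=[CH:7]/Cl` and `c1coc([CH:2]=[O:3])n1`. C7 carries a chlorine and C8 carries a methyl group, and these two carbons are the ends of the chain C8, C5, C6, C7. C2 is the aldehyde carbon, double-bonded to O3, and it carries an oxazole ring, attached at the ring carbon between oxygen and nitrogen. We write the whole step as `C/[CH:8]=[CH:5]/[CH:6]=[CH:7]/Cl.c1coc([CH:2]=[O:3])n1>>C[C@H:8]1[CH:5]=[CH:6][C@@H:7](Cl)[C@@H:2](c2ncco2)[O:3]1`.

The step drawn here, read from left to right, is a hetero-Diels-Alder reaction of a diene with a heterodienophile.

We can read the changes off the drawing. C7-C2 forms and C8-O3 forms, so a six-membered ring closes. C2-O3 drops to a single bond. C7-C6 and C5-C8 drop to single bonds, and C6-C5 rises to a double bond. The saddle point we follow is the endo one.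

What would we guess from the structures alone? The forecaster reasoned that the oxazole ring would pull density from the carbonyl group. It thought that this would make C2 a better acceptor than the carbon of a plain aliphatic aldehyde. The forecaster assumed that the chlorine on C7 would slightly dampen the diene, and it reasoned that the methyl group on C8 would offset that. A barrier somewhat below that of a plain aldehyde was expected. The forecaster reasoned that energy would be released by trading two pi bonds for a new carbon-carbon and a new carbon-oxygen bond. It thought that an oxygen-containing ring would gain less than an all-carbon ring, and it expected the lost conjugation with the oxazole to cost a little.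

How high is the climb? Here the level is ωB97M-V/def2-TZVP//B3LYP-D3(BJ)/def2-SVP in the gas phase, energies are told in electronic energy and a barrier is measured from the separated molecules, save where something else is named. The calculation gives a barrier of 20.6 kcal/mol at ωB97M-V/def2-TZVP//B3LYP-D3(BJ)/def2-SVP in the gas phase, in electronic energy, above the separated molecules. The blind forecast of 26.0 kcal/mol for the barrier in electronic energy above the separated molecules at ωB97M-V/def2-TZVP//B3LYP-D3(BJ)/def2-SVP in the gas phase turned out 5.4 kcal/mol too high.

Now we move through the kinds of energy, one at a time. Zero-point energy is the vibrational energy that a molecule keeps even in its lowest state. Including it, we write a barrier of 22.3 kcal/mol at ωB97M-V/def2-TZVP//B3LYP-D3(BJ)/def2-SVP in the gas phase, in electronic energy with zero-point energy, above the separated molecules. Enthalpy brings us to a barrier of 21.4 kcal/mol at ωB97M-V/def2-TZVP//B3LYP-D3(BJ)/def2-SVP in the gas phase, in enthalpy, above the separated molecules. Free energy then gives a barrier of 35.7 kcal/mol at ωB97M-V/def2-TZVP//B3LYP-D3(BJ)/def2-SVP in the gas phase, in free energy (harmonic, 1 atm), above the separated molecules. Treating the low modes after Grimme, we arrive at a barrier of 36.4 kcal/mol at ωB97M-V/def2-TZVP//B3LYP-D3(BJ)/def2-SVP in the gas phase, in free energy (low modes after Grimme, 1 atm), above the separated molecules. Changing the standard state as well, we reach a barrier of 34.6 kcal/mol at ωB97M-V/def2-TZVP//B3LYP-D3(BJ)/def2-SVP in the gas phase, in free energy (low modes after Grimme, 1 M), above the separated molecules.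

So far we have counted from the separated molecules. What happens if we start at the complex of the two partners? The bare count there is a barrier of 23.6 kcal/mol at ωB97M-V/def2-TZVP//B3LYP-D3(BJ)/def2-SVP in the gas phase, in electronic energy, above the complex of the two partners. The same zero in free energy has a barrier of 27.0 kcal/mol at ωB97M-V/def2-TZVP//B3LYP-D3(BJ)/def2-SVP in the gas phase, in free energy (low modes after Grimme, 1 M), above the complex of the two partners.

Where does the step lead?

The path has a -21.8 kcal/mol reaction energy at ωB97M-V/def2-TZVP//B3LYP-D3(BJ)/def2-SVP in the gas phase, in electronic energy, between the minima at the two ends of the path.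

We also note a -17.3 kcal/mol reaction energy at B3LYP-D3(BJ)/def2-SVP in the gas phase, in electronic energy, between the minima at the two ends of the path.

The two sides show a -27.7 kcal/mol reaction energy at ωB97M-V/def2-TZVP//B3LYP-D3(BJ)/def2-SVP in the gas phase, in electronic energy, between the separate, relaxed molecules of the two sides.

The blind forecast of -19.0 kcal/mol for the reaction energy in electronic energy between the separate, relaxed molecules of the two sides at ωB97M-V/def2-TZVP//B3LYP-D3(BJ)/def2-SVP in the gas phase turned out 8.7 kcal/mol too high.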